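`COC(=O)c1cc[c:5]([O:7]/[C:4](C(F)(F)F)=[N:6]/C)cc1>>COC(=O)c1cc[c:5]([N:6](C)[C:4](C(F)(F)F)=[O:7])cc1`

`C/[N:6]=[C:4](\C(F)(F)F)[O:7][c:5]1ccc([N+](=O)[O-])cc1>>C[N:6]([C:4](C(F)(F)F)=[O:7])[c:5]1ccc([N+](=O)[O-])cc1`

The two reactions drawn here belong to one class: read from left to right, each is a Chapman rearrangement.

In the methoxycarbonyl member and the nitro member alike, the reacting unit is the chain C5-O7-C4-N6. C5 is a carbon of a benzene ring and is bonded to O7. O7 is bonded to C4, which bears a trifluoromethyl group and is double-bonded to N6, and N6 bears a methyl group. Each reactant is an aryl imidate of this kind. In each reaction the C5-N6 bond forms and the C5-O7 bond breaks, which carries the aryl ring from O7 to N6. In the same step, O7-C4 rises to a double bond and C4-N6 drops to a single bond. The members differ in one group, which stands on the ring carbon para to C5. The methoxycarbonyl member has an ester group there, attached through its carbonyl carbon, with a methyl group on its single-bonded oxygen. The nitro member has a nitro group there, attached through its nitrogen, which bears a formal positive charge, while one of its oxygens bears a formal negative charge. Two ring carbons lie between this position and C5 on either way round the ring, and the changed group stands further off than any neighbour of a reacting atom. Each product is a tertiary amide: N6 is bonded to C5, to its methyl group and to C4, and C4 carries the double-bonded O7 and the trifluoromethyl group.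

Both kinds of energy are asked on one set of geometries, optimised at B3LYP-D3(BJ)/def2-SVP, with the harmonic frequencies from there; for either member a barrier is the height above the reactant at its lowest located minimum; every barrier below is computed at B3LYP-D3(BJ)/def2-SVP in the gas phase; at 1.0 kcal/mol or less a gap counts as too close to call; a zero-point-corrected energy holds the electronic energy and the zero-point energy of the harmonic vibrations. The barriers in electronic energy are 41.9 kcal/mol for the methoxycarbonyl member and 40.5 kcal/mol for the nitro member; the nitro member's is the lower by 1.4 kcal/mol. For the methoxycarbonyl member the barrier in the zero-point-corrected energy is 40.0 kcal/mol, for the nitro member it is 39.0 kcal/mol: the two lie 1.0 kcal/mol apart, too close to call. From electronic energy to the zero-point-corrected energy the methoxycarbonyl member's barrier moves by -1.9 kcal/mol and the nitro member's by -1.5 kcal/mol; the nitro member's barrier less the methoxycarbonyl member's makes a gap of -1.4 kcal/mol before the change and of -1.0 kcal/mol after, a move of 0.4 kcal/mol. With 178 pairs of 132 reactions of this class counted, 1.6 kcal/mol is the median size of a barrier's move and 0.2 kcal/mol that of a gap's; eight of ten gaps move by 0.3 kcal/mol or less; counted over the 99 pairs whose gap is called in electronic energy: the same order in the zero-point-corrected energy in 86, the other order in none, too close to call in 13; this pair is one of those counted. Turning to a further pair of the class, carry the gap over from electronic energy to the zero-point-corrected energy unchanged and allow 0.3 kcal/mol, which covers eight cases of ten; a barrier by itself moves by 1.6 kcal/mol in the median, at least twice as far as a gap (0.2 kcal/mol); these numbers are on the change of the kind of energy alone, not on how true the harmonic treatment is. Here the gap moves by 0.4 kcal/mol and so lies beyond the 0.3 kcal/mol that eight of ten keep; the order of the two is called in electronic energy and too close to call in the zero-point-corrected energy.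

How often such an estimate holds was counted on some computed cases of the class; for further cases it may hold less often.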